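Reading the drawing: `CS(=O)(=O)[C:3]([CH:8]=[CH2:1])=[CH2:9].Fc1cc(F)cc([CH:4]=[O:6])c1>>CS(=O)(=O)[C:3]1=[CH:8][CH2:1][O:6][C@H:4](c2cc(F)cc(F)c2)[CH2:9]1`. On the left, the methylsulfonyl group sits on C3, an inner carbon of the diene. C3 is double-bonded to the methylene carbon C9 and single-bonded to C8, which carries one hydrogen and is double-bonded to the other methylene carbon, C1. So C9 and C1 are the two ends of the diene. In the aldehyde, C4 carries one hydrogen and a phenyl ring with two fluorine atoms, and O6 is double-bonded to C4.

Two new bonds form, C9-C4 and C1-O6, so a six-membered ring closes, running C3, C8, C1, O6, C4, C9. In that ring C3-C8 rises to a double bond. C9-C3 and C8-C1 each drop to a single bond, and so does C4-O6. The methylsulfonyl group stays on C3, and the fluorinated phenyl ring stays on C4. The step drawn here, read from left to right, is a hetero-Diels-Alder reaction of a diene with a heterodienophile.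

The saddle point and the minima on both sides were optimised at B3LYP-D3(BJ)/def2-SVP, and every other level in these notes is a single point on those geometries. At the saddle point the reacting atoms form a ring of six atoms, and the transition state is endo. Questions to keep in mind: how high is the barrier at the level of the optimisation, what do the three single points say about this saddle point, and how far does each one sit from the starting figure?

Unless something else is named, an energy here is an electronic energy at B3LYP-D3(BJ)/def2-SVP in the gas phase and a barrier is counted from the separated molecules. The step has a 14.9 kcal/mol barrier at B3LYP-D3(BJ)/def2-SVP in the gas phase, in electronic energy, above the separated molecules. The first single point has a 28.7 kcal/mol barrier at B3LYP/6-31G(d)//B3LYP-D3(BJ)/def2-SVP in the gas phase, in electronic energy, above the separated molecules. Next comes a 22.1 kcal/mol barrier at ωB97M-V/def2-TZVP//B3LYP-D3(BJ)/def2-SVP in the gas phase, in electronic energy, above the separated molecules. The last single point has a 24.5 kcal/mol barrier at ωB97X-D/def2-TZVP//B3LYP-D3(BJ)/def2-SVP in the gas phase, in electronic energy, above the separated molecules.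

And the energy between the two sides of the step? The calculation starts from a -28.3 kcal/mol reaction energy at B3LYP-D3(BJ)/def2-SVP in the gas phase, in electronic energy, between the separate, relaxed molecules of the two sides. The first single point has a -18.7 kcal/mol reaction energy at B3LYP/6-31G(d)//B3LYP-D3(BJ)/def2-SVP in the gas phase, in electronic energy, between the separate, relaxed molecules of the two sides. Next comes a -29.1 kcal/mol reaction energy at ωB97M-V/def2-TZVP//B3LYP-D3(BJ)/def2-SVP in the gas phase, in electronic energy, between the separate, relaxed molecules of the two sides. The last single point has a -27.4 kcal/mol reaction energy at ωB97X-D/def2-TZVP//B3LYP-D3(BJ)/def2-SVP in the gas phase, in electronic energy, between the separate, relaxed molecules of the two sides.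

Back to the barrier, and the distance of each single point from the starting figure, in the same order. From B3LYP-D3(BJ)/def2-SVP to B3LYP/6-31G(d)//B3LYP-D3(BJ)/def2-SVP the barrier, counted from the separated molecules, rises by 13.8 kcal/mol; both barriers are in electronic energy in the gas phase. For the next single point, from B3LYP-D3(BJ)/def2-SVP to ωB97M-V/def2-TZVP//B3LYP-D3(BJ)/def2-SVP the barrier, counted from the separated molecules, rises by 7.2 kcal/mol; both barriers are in electronic energy in the gas phase. And for the last one, from B3LYP-D3(BJ)/def2-SVP to ωB97X-D/def2-TZVP//B3LYP-D3(BJ)/def2-SVP the barrier, counted from the separated molecules, rises by 9.6 kcal/mol; both barriers are in electronic energy in the gas phase.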